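Study notes, one step, read straight off the drawing. At the reacting atoms of the diazo compound `COC(=O)[CH:6]=[N+:9]=[N-:1]`, C6 carries one hydrogen and a methyl ester group, attached through the carbonyl carbon, and C6 is double-bonded to N9. N9 is the central nitrogen and bears the formal plus charge. N1 is the terminal nitrogen, bears the formal minus charge and has no substituent. In the thiocarbonyl compound `CC[C:7](C)=[S:8]`, C7 carries a methyl group and an ethyl group, and its double bond goes to S8. S8 is terminal and has no substituent either. So one reacting carbon has an ester group next to it, and the other has two alkyl groups on it.

The whole step as drawn: `COC(=O)[CH:6]=[N+:9]=[N-:1].CC[C:7](C)=[S:8]>>CC[C@:7]1(C)[N:1]=[N:9][C@H:6](C(=O)OC)[S:8]1`.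

As drawn, from left to right, this step is a 1,3-dipolar cycloaddition of a diazo compound to a thiocarbonyl group.

Now the account of the step, atom by atom. Two bonds form. C6-S8 is a new bond from the ester-bearing carbon to the sulfur. N1-C7 is a new bond from the terminal nitrogen to the carbon with the methyl and ethyl groups. The diazo compound brings three atoms to the new ring, C6, N9 and N1, and the thiocarbonyl compound brings two, C7 and S8. Going round the product, the ring runs C7, N1, N9, C6, S8 and closes back onto C7, which makes a five-membered ring with sulfur and two nitrogens in it. C6-N9 drops to a single bond. S8-C7 drops to a single bond. In the product, N1 and N9 are joined by a double bond and carry no formal charges. Nothing leaves: every atom of both molecules is still there in the product. C6 keeps its hydrogen and its ester group and now has S8 and N9 as ring neighbours. C7 keeps its methyl and ethyl groups and now has N1 and S8 as ring neighbours. Both ring carbons are drawn with a defined configuration, and both are bonded to S8. At the saddle point the reacting atoms form a ring of five atoms, and the ester group is s-cis: the carbonyl oxygen stands on the same side of its bond to C6 as the double bond C6-N9.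

At B3LYP-D3(BJ)/def2-SVP in the gas phase: electronic energies, counted from the complex of the two partners; a bond's progress is the share made of its change in Wiberg bond order between the path's two ends. 12.7 kcal/mol is the barrier, -15.4 kcal/mol the reaction energy. The saddle point in numbers: C6-S8 2.45 Å (bond order 0.34) and N1-C7 2.15 Å (bond order 0.35). There the two forming bonds have come 35% of their way on the mean; in its class, 64 steps computed alike, the median is 32% and eight of ten lie between 27% and 37%: this step lies inside that span. Halved at the median of their reaction energies, -21.1 kcal/mol, these steps show a median of 28% at the saddle points of the more downhill half and of 36% in the other half: in this class the bonds have come less far at the saddle points of the more downhill steps; this step is of the less downhill half. Beside two other classes computed alike, from the most downhill on, each with its median reaction energy and the median of how far the bonds have come at its saddle points: a gas-phase shift of a hydrogen from oxygen to silicon within the Lewis adduct of a silylene with a single water or alcohol molecule, the second half of the insertion into the O-H bond, 101 steps: -55.2 kcal/mol, 60%; this step's class, 64 steps: -21.1 kcal/mol, 32%; a ring opening of an aziridine to an azomethine ylide, 51 steps: -1.2 kcal/mol, 58%. A next step of this step's class has 5 points to allow for around the class's median: eight of ten or more of its steps keep within that; less far the more downhill that next step is. On the same geometries the more reliable ωB97M-V/def2-TZVP gives this step a reaction energy of -22.5 kcal/mol. At ωB97M-V/def2-TZVP the median reaction energy for this step's class would be about -29 kcal/mol in place of -21.1 kcal/mol. At ωB97M-V/def2-TZVP the median reaction energy for the ring opening of an aziridine to an azomethine ylide would be about +7 kcal/mol in place of -1.2 kcal/mol, so over half of the steps counted for it are uphill, not downhill.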